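Bonds to make and bonds to give up, by atom label, can be read straight off this drawing: `COC(=O)C[C:4]#[N+:6][S-:8].C/[CH:3]=[CH:9]/OC(F)(F)F>>COC(=O)C[C:4]1=[N:6][S:8][C@H:9](OC(F)(F)F)[C@H:3]1C`. C4-C3 forms and S8-C9 forms, and those are the only two new bonds. Nothing breaks outright. C3-C9 drops to a single bond, which uses up the alkene, and C4-N6 goes from the triple bond drawn on the left to the double bond drawn on the right. Counting drawn bond lines, the left side has a triple bond and a double bond, and the right side has one double bond in their place, plus the two new single bonds.

Now the two partners. The one with the ester is a three-atom chain, C4, N6 and S8 in a row, with a formal positive charge on N6 and a formal negative charge on S8. C4 carries a methylene group, and that carries the methyl ester group, which appears unchanged on the right. The other partner is an alkene drawn trans, with a methyl group on C3 and a trifluoromethoxy group on C9. The ends of the chain, C4 and S8, are the atoms that gain new partners, and the alkene supplies them. The drawing fixes the orientation: S8 lands on C9, the carbon bearing oxygen, and C4 lands on C3, the carbon bearing methyl. C9 therefore ends up bonded to both sulfur and oxygen. The product as drawn holds a five-membered ring of three carbons, one nitrogen and one sulfur. Every atom in it is neutral as drawn, and C3 and C9 come out as stereocentres.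

How high is the pass on the way to that ring?

Each number in a solvent rests on single points at the gas-phase geometries, in electronic energy at B3LYP-D3(BJ)/def2-SVP, and is set against the gas phase; the barrier is counted from the complex of the two partners; up to 0.5 kcal/mol counts as about the same. For this step the calculation gives a barrier of 11.9 kcal/mol in the gas phase. The trifluoromethyl group sits on oxygen, and that oxygen is bonded to C9 on both sides of the arrow. In the conductor-like model acetonitrile raises the barrier by 1.2 kcal/mol and toluene raises it by 0.6 kcal/mol. In SMD acetonitrile raises the barrier by 1.5 kcal/mol and toluene raises it by 1.1 kcal/mol. Which of the two continuum models is used, the conductor-like one or SMD, moves the barrier by no more than 0.5 kcal/mol for either solvent. The methyl ester group and the methyl group on C3 carry no bond that changes. The charges are IAO charges. The labelled atoms are C4, N6 and S8 of the chain and C3 and C9 of the alkene; at them C4-C3 and S8-C9 form, C4-N6 goes from triple to double as drawn, and C3-C9 drops to a single bond. At the transition state the labelled atoms bear about as much charge, signs aside, as at the reactant end of the path. Take 100 steps computed alike whose labelled atoms bear about as much charge, signs aside, at the transition state: acetonitrile in the conductor-like model lowers the barrier in 46 of them, leaves it about the same in 36 and raises it in 18; this step is among the 18 with the higher barrier; in SMD acetonitrile raises this step's barrier.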